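Which bonds have to be made and broken in `CC[C:8]#[N+:5][CH2-:2].C=CC[CH:4]=[CH2:6]>>C=CC[C@@H:4]1[CH2:2][N:5]=[C:8](CC)[CH2:6]1`?

As drawn, from left to right, this step is a 1,3-dipolar cycloaddition of a nitrile ylide to an alkene.

Nothing is severed outright: two bonds form, the new bonds C8-C6 and C2-C4. C6-C4 drops to a single bond.

What stands at the reacting atoms of each molecule? In `[CH2-:2][N+:5]#[C:8]CC`, C8 carries an ethyl group and is triple-bonded to N5, which bears the formal plus charge. N5 also holds C2, a methylene end with the formal minus charge. The other molecule, `C=CC[CH:4]=[CH2:6]`, is a diene of five carbons whose two double bonds are parted by one methylene. Its reacting double bond joins C6, a terminal methylene, to C4, which bears one hydrogen and the allyl group.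

What does the product look like? In `C=CC[C@@H:4]1[CH2:2][N:5]=[C:8](CC)[CH2:6]1`, the atoms C2, N5, C8, C6 and C4 make up a five-membered ring with one nitrogen in it. N5 is double-bonded to C8, which keeps its ethyl group. C4 is a stereocentre, drawn with one configuration. The product bears no formal charge.

Every barrier is taken from the separated molecules; a solvent model enters by single points alone, on the geometries optimised in the gas phase; the barriers told here are electronic energies, all at B3LYP-D3(BJ)/def2-SVP.

The barrier of this step is 3.6 kcal/mol in the gas phase, 4.5 kcal/mol in a conductor-like polarizable continuum model of toluene: a change of +0.9 kcal/mol.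

Across the 166 steps counted in this class, the median of the shifts is +1.0 kcal/mol, and +0.5 kcal/mol to +1.5 kcal/mol is the span of eight in ten; this step belongs to those counted and lies within that span.

Turning to a further step of this class, its barrier in the gas phase plus 1.0 kcal/mol stands for the one in the conductor-like model of toluene; the margin on that is 0.5 kcal/mol, the span's greatest distance from the median; the margin is on the shift alone, not on how true the continuum model is.

For the step at hand, 3.6 kcal/mol plus 1.0 kcal/mol gives 4.6 kcal/mol; the barrier computed in the conductor-like model of toluene is 4.5 kcal/mol; the gap, 0.1 kcal/mol, lies inside the margin; without the 1.0 kcal/mol of the rule the gap is 0.9 kcal/mol.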